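`[OH+]=C([CH:1]=[CH2:8])/[CH:2]=[CH:7]/c1cccc(C(F)(F)F)c1`

Trust nothing yet but the drawing. C8 is the methylene end of a vinyl group, and C1 is its neighbour, joined to the carbon that bears the oxygen. That oxygen carries a hydrogen and the positive charge of the drawn reactant. On the other side of the same carbon stands C2, doubly bonded to C7. C7 carries one hydrogen and a phenyl ring, and that ring has a trifluoromethyl group in the meta position.

The step as drawn is `[OH+]=C([CH:1]=[CH2:8])/[CH:2]=[CH:7]/c1cccc(C(F)(F)F)c1>>OC1=[CH:2][C@@H:7](c2cccc(C(F)(F)F)c2)[CH2:8][CH+:1]1`. Compare the two sides atom by atom. C8-C7 forms. C8-C1 drops to a single bond, and C2-C7 drops to a single bond. The drawn product holds a five-membered carbon ring. In that ring C1 bears the positive charge, the oxygen has become a hydroxyl group, and the carbon holding it is doubly bonded to C2. As drawn, from left to right, this step is a Nazarov cyclisation.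

The terms of this account come next. The level is B3LYP-D3(BJ)/def2-SVP in the gas phase and the energies are given in electronic energy, unless something else is named; a barrier is counted from the minimum at the reactant end of the path. Charges are IAO charges and bond orders are Wiberg bond orders in the IAO basis.

A drawing gives no energies and no distances, and three matters stay open. Where on the path does the transition state lie? How high does it stand? And what separates the two ends of the path in energy? Start with the atoms that must become bonded, C8 and C7. How far apart are they, and what has the energy reached, at a point on the climb? 23% into the stretch of the path in which the bonds change, the electronic energy at B3LYP-D3(BJ)/def2-SVP in the gas phase stands at 14.6 kcal/mol above the minimum at the reactant end of the path; C8-C7 is 2.44 Å long (bond order 0.13).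

Now the saddle point itself. Where does the transition state lie? The transition state comes at 61% of the stretch of the path in which the bonds change. Does that place it near one end of the path? Judged by how far the bond changes have come, the transition state is central. And how high is it? The calculation gives a barrier of 23.6 kcal/mol in electronic energy above the minimum at the reactant end of the path at B3LYP-D3(BJ)/def2-SVP in the gas phase. Beside it stands a barrier of 20.3 kcal/mol in electronic energy above the minimum at the reactant end of the path at ωB97M-V/def2-TZVP//B3LYP-D3(BJ)/def2-SVP in the gas phase. Which point marks the middle of the change in C8-C7? C8-C7 reaches half of its change at 61% of the stretch of the path in which the bonds change. In how many stages do the bonds change? Along the path the bonds change in one stage.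

Return to the pair C8 and C7, past the saddle point. What length has C8-C7 reached? 98% into the stretch of the path in which the bonds change, the electronic energy at B3LYP-D3(BJ)/def2-SVP in the gas phase stands at 15.2 kcal/mol above the minimum at the reactant end of the path; C8-C7 is 1.58 Å long (bond order 0.92). At 98% of that stretch the path is not yet at its end: the energy there lies 2.6 kcal/mol above the minimum at the product end of the path. The balance of the step is a reaction energy in electronic energy between the minima at the two ends of the path at B3LYP-D3(BJ)/def2-SVP in the gas phase that comes to 12.6 kcal/mol.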